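`N[CH2:6][CH:1](O)[CH:3]=O`

An amino group sits on C6, a hydroxyl group on the neighbouring C1, and C1 also carries the aldehyde group whose carbon is C3: `N[CH2:6][CH:1](O)[CH:3]=O>>N/[CH:6]=[CH:1]\O.O=[CH2:3]`. The class of this step gathers steps that start from one molecule, drawn from two public data sets and recomputed alike, in each of which, as here, a carbon-hydrogen bond forms, a carbon-carbon bond breaks, a carbon-hydrogen bond breaks and a carbon-carbon single bond becomes a double bond. The class takes in which changing bonds share an atom and leaves out all else in a structure; in size the members go up to 10 non-hydrogen atoms. The reactant is a single open chain of three carbons, C6, C1 and C3. C6 carries two hydrogens beside its amino group, one of them the named H6; C1 carries one hydrogen beside its hydroxyl group; C3 carries one hydrogen and a doubly bonded oxygen. H6 is the one hydrogen that changes partners: C6-H6 breaks and C3-H6 forms, which puts H6 on the aldehyde carbon. C1-C3 breaks, and the chain comes apart into two molecules. C1-C6 rises to a double bond. At the saddle point the reacting atoms C6, H6, C3 and C1 form a ring of four atoms. The two-carbon product is an alkene whose new double bond has the amino group and one hydrogen on C6 and the hydroxyl group and one hydrogen on C1, with the amino and hydroxyl groups drawn cis. The one-carbon product is formaldehyde, in which C3 now bears the former H6 as its second hydrogen. Counted from the minimum at the reactant end of the path: electronic energies, gas phase, geometries from B3LYP-D3(BJ)/def2-SVP throughout. The barrier of this step: 55.3 kcal/mol at M06-2X/def2-TZVP; 55.1 kcal/mol at ωB97M-V/def2-TZVP; the move, -0.2 kcal/mol. Eight of ten of the 309 steps of its class computed alike show a move between -1.6 kcal/mol and +1.3 kcal/mol, with a median of +0.2 kcal/mol: this step lies inside that span. A small median move, +0.2 kcal/mol: the allowance is what to mind; for a next step of this class computed alike, add the class's median to its barrier at M06-2X/def2-TZVP and allow 1.8 kcal/mol either way for the barrier at ωB97M-V/def2-TZVP: eight of ten or more of the counted steps lay inside. Two distances for this step: 0.2 kcal/mol between its barriers at M06-2X/def2-TZVP and at ωB97M-V/def2-TZVP as they stand, 0.4 kcal/mol once the median is added (55.5 kcal/mol): the latter is within the allowance; for this one step adding the median widens the miss. The 309 steps counted include this step.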